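`COc1cccc([S@:7](=O)[O:1][C:6](C)(C)[C:4]#[CH:8])c1`

Trust nothing yet, the ring included. Five reacting atoms form it at the transition state: S7, O1, C6, C4 and C8. What do they look like at the two ends? The reaction as drawn is `COc1cccc([S@:7](=O)[O:1][C:6](C)(C)[C:4]#[CH:8])c1>>COc1cccc([S:7](=O)([CH:8]=[C:4]=[C:6](C)C)=[O:1])c1`. The step drawn here, read from left to right, is a [2,3] rearrangement of a propargyl sulfinate to an allenyl sulfone.

Read the left side with care. O1 is joined to S7 and to C6. C6 carries two methyl groups and is joined to C4, and C4 is bound by a triple bond to C8, the terminal carbon with its one hydrogen. S7 bears a second oxygen and the benzene ring with its methoxy group. On the right side, S7 is joined to C8 and has two oxygens, each drawn with a double bond, and C8, C4 and C6 form the allene chain, with the two methyl groups still on C6.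

The drawing demands two changes: C8-S7 forms and C6-O1 breaks. Further bonds are drawn differently too: O1-S7 is single on the left and double on the right, C4-C6 is single on the left and double on the right, and C8-C4 is triple on the left and double on the right.

A sceptic wants the terms of every number plain. Unless something else is named, barriers are counted from the minimum at the reactant end of the path and given in electronic energy, in the gas phase, at B3LYP-D3(BJ)/def2-SVP. The bond orders are of Wiberg's kind, in the IAO basis.

How high is the barrier between these two ends? The climb comes out as a barrier of 30.0 kcal/mol above the minimum at the reactant end of the path, in electronic energy at B3LYP-D3(BJ)/def2-SVP in the gas phase. Beside it stands a barrier of 30.2 kcal/mol above the minimum at the reactant end of the path, in electronic energy at ωB97M-V/def2-TZVP//B3LYP-D3(BJ)/def2-SVP in the gas phase.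

Where on the path does the transition state lie? The transition state is reached at 40% of the stretch of the path in which the bonds change.

What stands between C8 and S7 at that place, and between C6 and O1? The point at 40% of the stretch of the path in which the bonds change has an electronic energy at B3LYP-D3(BJ)/def2-SVP in the gas phase of 30.0 kcal/mol above the minimum at the reactant end of the path, with 2.37 Å for C8-S7 (bond order 0.28), 1.91 Å for C6-O1 (0.44).

How far have the bond changes come there, taken over the whole set? Judged by how far the bond changes have come at the transition state, 44% on average (under 40% early, over 60% late), the transition state is central; the per cent of the stretch says where it lies on the way, which is another measure. The path has a single stage.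

Back to C8 and S7, and to C6 and O1: what stands between each pair further along the path? The point at 76% of the stretch of the path in which the bonds change has an electronic energy at B3LYP-D3(BJ)/def2-SVP in the gas phase of 20.3 kcal/mol above the minimum at the reactant end of the path, with 2.04 Å for C8-S7 (bond order 0.58), 2.25 Å for C6-O1 (0.12). From the point at 76% of that stretch the energy has 22.2 kcal/mol yet to fall to the minimum at the product end of the path. The calculation gives a reaction energy that comes to -1.9 kcal/mol between the minima at the two ends of the path, in electronic energy at B3LYP-D3(BJ)/def2-SVP in the gas phase. A basis as small as def2-SVP describes oxidised sulfur poorly. With the geometries unchanged, a better level, ωB97M-V/def2-TZVP, gives this step a reaction energy of -13.5 kcal/mol.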